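A benzene ring and a pyrazine ring, joined by a single bond between ring carbons, make up the core of case A, `C(Nc1c([n:6][c:3]([c:5](n1)OC)-[c:2]1[cH:1]cc(c[c:7]1[Cl:4])Cl)CC)(CC)CC`. A benzene ring and an isoxazole ring, joined in the same way, make up the core of case B, `o1[n:16][c:15](-[c:10]2[c:14]([C:9](F)([F:8])[F:13])ccc[c:11]2[Cl:12])[c:17]([CH2:18]N(c2ccc(cc2)C(=O)O)C)c1-c1cc[nH]c1`. The step, each time, is a rotation about the bond linking two aromatic rings, through the flat form. At the moving part the two drawings are alike: each axis is a single bond between aromatic carbons, with a benzene ring on one side and an aromatic ring containing nitrogen on the other. They differ in that second ring, a pyrazine with its nitrogens facing each other across the ring in case A and an isoxazole with its nitrogen and oxygen bonded to each other in case B, and in the groups that flank the bond. Structures and energies were computed with OrbMol v2, which is a neural network potential. Further out, the pyrazine of case A also carries an ethyl group and a secondary amino group with a branched alkyl chain, and its benzene ring has a second chlorine opposite C2. In case B the isoxazole also carries a pyrrole ring on the carbon bonded to its oxygen, and the nitrogen beyond the methylene group bears a methyl group and a benzene ring with a carboxylic acid.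

Case A comes first. Of the four atoms beside the axis of case A, C7 bears a chlorine, C1 bears a hydrogen, C5 bears a methoxy group and N6 is bare. Turning about C2-C3 carries these atoms past one another in pairs. In the flat form of case A C7 lines up with N6, and C1 with C5. Where C7 of case A passes N6, the nearest approach is Cl4···N6 at 2.84 Å. The twist of one ring against the other of case A is about 60° in the form it leaves, 0° at the saddle and about 60° in the form it reaches.

Case B follows, with the same reading of the flanks. Of the four atoms beside the axis of case B, C11 bears a chlorine, C14 bears a trifluoromethyl group, C17 bears a methylene carbon and N16 is bare. H18 belongs to the methylene group on C17, and F8 and F13 belong to the trifluoromethyl group, on C9. In this passage the substituted carbons of the benzene ring sweep past the edge of the isoxazole. At the saddle point C17 of case B faces C14 and N16 faces C11. At the saddle point the twist about C15-C10 of case B comes to 6°; it is about 85° in the form it leaves and about 85° in the form it reaches. At the transition state the torsion C17-C15-C10-C11 of case B comes to -178°. Where C17 of case B passes C14, the nearest approach is H18···F13 at 2.05 Å. At the transition state, where N16 of case B meets C11, N16···Cl12 is down to 2.71 Å. The frame at the ring junction takes part in the passage as well. The angle C17-C15-C10 of case B moves from 128° through 139° in the transition structure to 128°. C15-C10 of case B reads 1.52 Å at the saddle point, against 1.48 Å in the form it leaves and 1.48 Å in the form it reaches. A turn about C14-C9 of case B comes with the motion, and at the transition state the dihedral angle C10-C14-C9-F8 of case B comes to 26°.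

Numbers mean gas-phase electronic energy, measured from the starting form. The passage requires a climb of 7.1 kcal/mol to the saddle point for case A and a barrier of 27.1 kcal/mol for case B. A single starting conformer stands behind each barrier. End minus start of case A is 0.2 kcal/mol, too little to call one the lower. The end minus the start of case B comes to 0.9 kcal/mol, and the two count as level. The potential imitates ωB97M-V in def2-TZVPD. Set side by side, the barriers give the comparison at the centre of this discussion. Case A passes over a barrier 20.0 kcal/mol lower than that of case B. The pyrazine and the isoxazole are separate frameworks, each with its own substituents further out. These are different molecules, so a gap in barrier need not come from the axis alone. Each path treated here is the passage drawn above, with its named pairs of atoms meeting at the top. A single way over the top was located in each molecule, and others may exist.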